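`CC[C:3]#[N+:9][CH2-:2].C[Se][CH:5]=[CH2:4]`

Take the structures as drawn and look at what sits on the reacting atoms. On the left, the reacting chain runs C3, N9, C2. C3 carries an ethyl group and is joined to N9 by a triple bond; N9 bears the formal plus charge, and C2, a methylene end, bears the formal minus charge. On the right you have an alkene. C5 carries a selenium atom, which in turn carries a methyl group, and C4 is the methylene end of the double bond. Written out with its labels, the step runs `CC[C:3]#[N+:9][CH2-:2].C[Se][CH:5]=[CH2:4]>>CC[C:3]1=[N:9][CH2:2][CH2:4][C@@H:5]1[Se]C`.

As drawn, from left to right, this step is a 1,3-dipolar cycloaddition of a nitrile ylide to an alkene.

Now read the labels across the arrow. C3 is bonded to C5 on the right-hand side, and C2 is bonded to C4, so C3-C5 and C2-C4 are the two new bonds. C5-C4 drops to a single bond, and C3-N9 drops from a triple to a double bond. The product holds a five-membered ring with one nitrogen in it. The selenium group stays on its carbon, and in the ring that carbon stands next to the carbon with the ethyl group.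

You can now walk the path from the reactant end, and two conventions come with the walk. For the energies, note that energies are given in electronic energy at B3LYP-D3(BJ)/def2-SVP in the gas phase and a barrier is counted from the complex of the two partners, unless something else is named. For the bonds, bond orders are Wiberg bond orders in the IAO basis and charges are IAO charges.

Keep your eye on two pairs of atoms: C3 with C5, and C2 with C4. Where do these four atoms stand on the climb? Once 24% of the stretch of the path in which the bonds change lies behind, the electronic energy at B3LYP-D3(BJ)/def2-SVP in the gas phase has come to 3.5 kcal/mol above the complex of the two partners; C3-C5 measures 2.54 Å (bond order 0.15), C2-C4 measures 2.61 Å (0.17).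

Now the saddle point itself. Where does the transition state lie? 33% of the stretch of the path in which the bonds change lies before the transition state. And judged by the bonds, how far on is it? Judged by how far the bond changes have come at the transition state, 21% on average (under 40% early, over 60% late), the transition state is early; the per cent of the stretch says where it lies on the way, which is another measure. How high is it? The calculation gives a barrier of 3.9 kcal/mol at B3LYP-D3(BJ)/def2-SVP in the gas phase, in electronic energy, above the complex of the two partners. Right beside that stands a barrier of 5.1 kcal/mol at ωB97M-V/def2-TZVP//B3LYP-D3(BJ)/def2-SVP in the gas phase, in electronic energy, above the complex of the two partners.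

The path has a single stage.

Turn now to the other side of the transition state and look again at the same two pairs of atoms. Where do C3-C5 and C2-C4 stand toward the close of the stretch? Once 96% of the stretch of the path in which the bonds change lies behind, the electronic energy at B3LYP-D3(BJ)/def2-SVP in the gas phase has come to 51.1 kcal/mol below the complex of the two partners; C3-C5 measures 1.76 Å (bond order 0.89), C2-C4 measures 1.58 Å (0.97).

At 96% of that stretch the path is not yet at its end: the energy there lies 19.0 kcal/mol above the minimum at the product end of the path. The step has a -70.1 kcal/mol reaction energy at B3LYP-D3(BJ)/def2-SVP in the gas phase, in electronic energy, between the minima at the two ends of the path. For steps of this kind the more reliable ωB97M-V/def2-TZVP puts the reaction energy about 8 kcal/mol lower than B3LYP-D3(BJ)/def2-SVP does, which would make it about -78 kcal/mol for this step.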